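`C=[C:9](C)[CH2:6][N:7](C)[CH:1]=O`

In the reactant a formyl group and a methyl group sit on N7, and the methylene carbon C6 links N7 to C9, an alkene carbon that also bears a methyl group and a terminal methylene: `C=[C:9](C)[CH2:6][N:7](C)[CH:1]=O>>C[N:7]=[CH2:6].C=[C:9](C)[CH:1]=O`. Sorted by what happens to the bonds, this step stands with steps that start from one molecule, from two public data sets, recomputed at one level, in which likewise a carbon-carbon bond forms, a carbon-carbon bond breaks, a carbon-nitrogen bond breaks and a carbon-nitrogen single bond becomes a double bond. Of a structure only the changing bonds, and which of them have an atom in common, decide on membership; 10 non-hydrogen atoms is the largest member's size.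

C1 carries one hydrogen and a double bond to oxygen, and C6 carries two hydrogens. The reactant is a tertiary formamide with a methallyl group on nitrogen, one molecule that the step splits into two. Along the chain from C9 through C6 and N7 to C1, the two end atoms are unbonded in the reactant. These four reacting atoms form a ring of four atoms at the saddle point. Two bonds of the chain are lost: C6-C9 breaks and N7-C1 breaks. C9-C1 forms as the new single bond, and C6-N7 rises to a double bond. The products are the imine `[CH2:6]=[N:7]C`, in which N7 bears its methyl group and C6 is a methylene end, and the unsaturated aldehyde `C=[C:9](C)[CH:1]=O`, in which C9 bears the formyl group in the place of C6.

B3LYP-D3(BJ)/def2-SVP, gas phase, for energies, geometries and harmonic frequencies alike; in this class one molecule passes through the saddle point, and both barriers count from the minimum at the reactant end of the path. To the electronic barrier is added the change in zero-point energy, the energy that a molecule's vibrations keep even at absolute zero. In electronic energy the barrier is 95.5 kcal/mol, with zero-point energy 92.3 kcal/mol: this step's correction comes to -3.2 kcal/mol. Counted over 151 of the class's steps, the correction has a median of -3.2 kcal/mol; the middle four fifths reach from -4.2 kcal/mol to -2.4 kcal/mol; the step told here lies inside that range. A margin of 1.0 kcal/mol around the electronic barrier less 3.2 kcal/mol took in at least four in five of these steps: keep it for a further step. For this step the median correction gives 92.3 kcal/mol, the computed barrier 92.3 kcal/mol: a gap of 0.0 kcal/mol, inside the margin.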